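I begin with the bonds, and the drawing names them: `CO/[C:4](=[CH:2]/[N-:6][N+:7]#[C:10]C)[CH3:9]>>CO[C:4](/[CH:2]=[N:6]\[N:7]=[CH:10]\C)=[CH2:9]`. H9-C9 breaks. H9-C10 forms. C9 is the methyl carbon on C4, and C4 also bears the methoxy group. From C9 the chain runs through C4, C2, N6 and N7 to C10, and C10 carries a methyl group of its own. I read the product next. C9-C4 is a double bond there, C2-N6 is a double bond, and C4-C2 is a single bond. N7-C10 is drawn triple on the left and double on the right. N6 and N7 carry formal charges on the left and none on the right.

As drawn, from left to right, this step is a [1,6] shift of hydrogen from a methyl group, cis to the dipole on the far carbon of the vinyl group, to the nitrile carbon of an N-vinyl nitrile imine, giving an azine. This shift is one of two rival steps of this nitrile imine, and this calculation does not show it to beat the other, ring closure to a 4H-pyrazole.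

Now the questions I have to settle. How high is the saddle point above the start? What happens to that number when I change the kind of energy? What happens when I keep the geometries and change the level? Where does the step end?

One convention before any number: unless something else is named, an energy here is an electronic energy at ωB97M-V/def2-TZVP on geometries from B3LYP-D3(BJ)/def2-SVP in the gas phase and a barrier is counted from the minimum at the reactant end of the path. I start from the bare electronic energy, and the step has a barrier that comes to 21.8 kcal/mol in electronic energy above the minimum at the reactant end of the path at ωB97M-V/def2-TZVP//B3LYP-D3(BJ)/def2-SVP in the gas phase. Zero-point energy is the vibrational energy that a molecule keeps even in its lowest vibrational state. I include it, and the step shows a barrier that comes to 18.9 kcal/mol in electronic energy with zero-point energy above the minimum at the reactant end of the path at ωB97M-V/def2-TZVP//B3LYP-D3(BJ)/def2-SVP in the gas phase. Enthalpy is my next kind of energy, and here I find a barrier that comes to 17.9 kcal/mol in enthalpy above the minimum at the reactant end of the path at ωB97M-V/def2-TZVP//B3LYP-D3(BJ)/def2-SVP in the gas phase. I move on to free energy with the harmonic treatment, and the calculation returns a barrier that comes to 20.9 kcal/mol in free energy (harmonic, 1 atm) above the minimum at the reactant end of the path at ωB97M-V/def2-TZVP//B3LYP-D3(BJ)/def2-SVP in the gas phase. I switch the standard state, and I note a barrier that comes to 20.9 kcal/mol in free energy (harmonic, 1 M) above the minimum at the reactant end of the path at ωB97M-V/def2-TZVP//B3LYP-D3(BJ)/def2-SVP in the gas phase. I turn to the low modes, and I write down a barrier that comes to 20.1 kcal/mol in free energy (low modes after Grimme, 1 atm) above the minimum at the reactant end of the path at ωB97M-V/def2-TZVP//B3LYP-D3(BJ)/def2-SVP in the gas phase. I switch the standard state once again, and I commit to a barrier that comes to 20.1 kcal/mol in free energy (low modes after Grimme, 1 M) above the minimum at the reactant end of the path at ωB97M-V/def2-TZVP//B3LYP-D3(BJ)/def2-SVP in the gas phase.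

That closes the kinds of energy. I keep the geometries and change the level. The barrier in electronic energy above the minimum at the reactant end of the path in the gas phase, always with the saddle point and the minima on both sides as optimised at B3LYP-D3(BJ)/def2-SVP, comes to 20.2 kcal/mol at B3LYP-D3(BJ)/def2-SVP, 20.8 kcal/mol at B3LYP-D3(BJ)/def2-TZVP, 21.8 kcal/mol at M06-2X/6-31G(d), 19.3 kcal/mol at PBE0-D3(BJ)/def2-SVP and 21.8 kcal/mol at ωB97M-V/def2-TZVP. I take the shifts one at a time, each against the level of the geometries. From B3LYP-D3(BJ)/def2-SVP to B3LYP-D3(BJ)/def2-TZVP//B3LYP-D3(BJ)/def2-SVP the barrier, counted from the minimum at the reactant end of the path, moves by 0.6 kcal/mol: the two values count as about the same; both barriers are in electronic energy in the gas phase. Next, from B3LYP-D3(BJ)/def2-SVP to M06-2X/6-31G(d)//B3LYP-D3(BJ)/def2-SVP the barrier, counted from the minimum at the reactant end of the path, rises by 1.6 kcal/mol; both barriers are in electronic energy in the gas phase. Then, from B3LYP-D3(BJ)/def2-SVP to PBE0-D3(BJ)/def2-SVP//B3LYP-D3(BJ)/def2-SVP the barrier, counted from the minimum at the reactant end of the path, moves by 0.9 kcal/mol: the two values count as about the same; both barriers are in electronic energy in the gas phase.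

Where does the step lead? I write down both ends. The step has a reaction energy of -19.2 kcal/mol in electronic energy between the minima at the two ends of the path at B3LYP-D3(BJ)/def2-SVP in the gas phase. It also has a reaction energy of -26.6 kcal/mol in electronic energy between the minima at the two ends of the path at ωB97M-V/def2-TZVP//B3LYP-D3(BJ)/def2-SVP in the gas phase.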